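`N[C:1](O)=[O:5].O[C:7]1([OH:2])C[CH2:9]1`

A ring opening with a proton shuttle: that is what the forecaster thought on seeing the two structures. I retell its reasoning before I look at anything else. The forecaster pictured the ring bond C9-C7 giving its electrons to C1 while H2 would move from O2 to O5. The forecaster reasoned that the reacting atoms close a cycle that should be comfortable. It reasoned that opening the small ring and making a new carbonyl group at C7 should push the reaction forward. The forecaster argued that C1 should be a poor electrophile, since nitrogen and a hydroxyl group both feed into its carbonyl group. It thought that attack by a sigma bond should cost more than attack by a pi bond. Weighing these, the forecaster expected a barrier that the ring opening would ease somewhat. For the geometry, the forecaster expected C9-C7 to be clearly stretched at the saddle point. The proton was thought to move easily between two oxygens, and O2-H2 should be lengthened with H2 still on the side of O2. The forecaster judged that bond breaking and bond making would both stand near their midpoint, so the transition state was expected to be central.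

Now I go through it myself, starting from what is drawn. To fix the names, partner A is `O[C:7]1([OH:2])C[CH2:9]1`, which bears O2, H2, C7 and C9, and partner B is `N[C:1](=[O:5])O`, which bears C1 and O5. The whole step is `N[C:1](O)=[O:5].O[C:7]1([OH:2])C[CH2:9]1>>N[C:1](O)([OH:5])[CH2:9]C[C:7](O)=[O:2]`. I count the changes. C1-C9 forms. O5-H2 forms. C9-C7 breaks, and with it the three-membered ring of partner A opens. O2-H2 breaks. The drawn product has a carboxylic acid group at C7 and a tetrahedral C1. At the saddle point the reacting atoms form a ring of six atoms.

I take the ring bond to begin with. How long is it where it starts? The optimised structure has a C9-C7 distance of 1.50 Å at the reactant end of the path. Then the saddle point shows a C9-C7 distance of 2.29 Å at the transition state. On this length, the forecast of 2.05 Å for C9-C7 was 0.24 Å too short.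

Next the proton. It starts from an O2-H2 distance of 0.99 Å at the reactant end of the path. The calculation finds an O2-H2 distance of 1.08 Å at the transition state, with an O5-H2 distance of 1.37 Å. The forecast of 1.15 Å for O2-H2 was 0.07 Å too long, which counts as a hit.

The new carbon-carbon contact remains. Computed, it stands at a C1-C9 distance of 2.51 Å.

How far has each bond come? A word on terms: by bond order is meant the Wiberg bond order in the IAO basis, by charge the IAO charge, at B3LYP-D3(BJ)/def2-SVP. For the ring bond, C9-C7 has covered 74% of the way to its product bond order at the transition state. For its counterpart, C1-C9 has covered 22% of the way to its product bond order. For the two proton bonds, O2-H2 has covered 30% of the way to its product bond order, and O5-H2 has covered 29% of the way to its product bond order. Over the set, on average the four forming and breaking bonds stand at 39% of their change in bond order. As to where the saddle point lies, the blind forecast that the transition state would be central does not hold: the transition state is early.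

I also check the sequence. Along the path C9-C7 changes before C1-C9. The path runs in one stage.

Now the energy, and I need a convention: what follows is electronic energy at ωB97M-V/def2-TZVP on geometries from B3LYP-D3(BJ)/def2-SVP in the gas phase wherever nothing else is named, with each barrier counted from the complex of the two partners. The step ends with a reaction energy of -20.5 kcal/mol in electronic energy between the minima at the two ends of the path at ωB97M-V/def2-TZVP//B3LYP-D3(BJ)/def2-SVP in the gas phase. How high is the climb? In the calculation it comes out as a 54.3 kcal/mol barrier in electronic energy above the complex of the two partners at ωB97M-V/def2-TZVP//B3LYP-D3(BJ)/def2-SVP in the gas phase. Against that number, the blind forecast of 39.0 kcal/mol for the barrier in electronic energy above the complex of the two partners at ωB97M-V/def2-TZVP//B3LYP-D3(BJ)/def2-SVP in the gas phase was 15.3 kcal/mol too low.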